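Where on its path does the saddle point of the step `Fc1cccc(/[CH:8]=[CH:1]/[CH2:9][O:6][CH:7]=[CH2:4])c1>>Fc1cccc([C@@H:8]([CH2:4][CH:7]=[O:6])[CH:1]=[CH2:9])c1` lie, and where does that place it among the steps of its class?

The bond to be made is C4-C8 and the bond to be broken is O6-C9. As drawn, from left to right, this step is a Claisen-type [3,3]-sigmatropic rearrangement of an allyl vinyl or allyl aryl ether, sulfide or amine.

The reactant is `[CH2:4]=[CH:7][O:6][CH2:9]/[CH:1]=[CH:8]/c1cccc(F)c1`, an open chain of six reacting atoms in the order C4, C7, O6, C9, C1, C8, with an aryl group on the C8 end. C4 is a terminal methylene carbon, double-bonded to C7, and C7 carries one hydrogen and the ether oxygen O6. O6 links C7 to C9, a methylene carbon. C9 stands on C1, and C1 is double-bonded to C8. That double bond is drawn trans, with C9 on one side and the aryl group on the other, and C1 and C8 carry one hydrogen each.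

The new bond C4-C8 joins the two ends of this chain. In the same step O6-C9 breaks, which cuts the chain into two units of three atoms, C4, C7, O6 and C9, C1, C8. In the first unit C7-O6 rises to a double bond and C4-C7 drops to a single bond. In the second unit C9-C1 rises to a double bond and C1-C8 drops to a single bond. So one bond forms, one breaks, and the other four change their order.

The product is `[CH2:9]=[CH:1][C@H:8]([CH2:4][CH:7]=[O:6])c1cccc(F)c1`, an aldehyde. C7 is its carbonyl carbon and O6 its carbonyl oxygen, and C4 is a methylene carbon between C7 and C8. C8 now carries the aryl group, one hydrogen, C4 and C1, four different groups, and the product is drawn as one enantiomer at this centre. C1 and C9 form a vinyl group on C8, with C9 as its terminal methylene carbon.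

Of the six reacting atoms, C8 alone bears a group beyond hydrogen. That group is a phenyl ring with one fluorine, meta to the ring carbon that holds C8. The fluorine stands on the ring and on no reacting atom. At the saddle point the six reacting atoms form a ring, in the shape of a boat.

Counted from the minimum at the reactant end of the path, the energies are electronic, at B3LYP-D3(BJ)/def2-SVP in the gas phase; how far a bond has come is measured by the share made of its change in Wiberg bond order from end to end of the path. 30.6 kcal/mol up to the saddle point, -11.2 kcal/mol from end to end of the path. At the saddle point C4-C8 measures 2.46 Å (bond order 0.27) and O6-C9 measures 2.05 Å (bond order 0.33). On the mean the two forming and breaking bonds have come 46% of their way at the saddle point; the 2,117 steps of its class computed alike show a median of 44%, eight of ten between 37% and 54%: this step lies inside that span. These steps split at their median reaction energy, -16.3 kcal/mol: the more downhill half has its saddle points at a median of 41%, the other half at 46%: in this class the bonds have come less far at the saddle points of the more downhill steps; this step is of the less downhill half. Over 87 classes computed alike the classes' saddle points lie at a median of 27% in the most downhill third of the classes, by their median reaction energies (-107.9 kcal/mol to -31.5 kcal/mol), of 39% in the middle third and of 51% in the third at the uphill end (-9.5 kcal/mol to +39.7 kcal/mol); this step's class, at -16.3 kcal/mol, stands in the middle third; for related steps textbooks know this direction, the more downhill the earlier the saddle point, as the Hammond postulate.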